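The bonds to make and break are the ones in `C/[C:5](=[CH:2]/[C:3](C(F)(F)F)=[O:9])[O:4][C:1](=O)c1ncco1>>C[C:5](/[CH:2]=[C:3](/C(F)(F)F)[O:9][C:1](=O)c1ncco1)=[O:4]`: O9-C1 forms and O4-C1 breaks. The step drawn here, read from left to right, is a 1,5-shift of an acyl group between the two oxygens of an enol ester of a 1,3-dicarbonyl compound.

Reactant, then. C5 bears a methyl group, O4 and a double bond to C2. C2 bears one hydrogen and a single bond to C3. C3 is a ketone carbon: it bears the trifluoromethyl group and a double bond to O9. As drawn, C3 and O4 stand cis across the double bond between C2 and C5. O4 is the enol oxygen and links C5 to C1. C1 is the acyl carbon that changes partners. It bears its own carbonyl oxygen, which has no label and appears in no bond change. Its remaining bond goes to an oxazole ring, a five-membered ring with one nitrogen and one oxygen, joined through the ring carbon that lies between those two atoms. The ring, the methyl group and the trifluoromethyl group are all absent from the list of changing bonds.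

The chain between the two oxygens changes as well. C3-C2 rises to a double bond and C5-O4 rises to a double bond. O9-C3 drops to a single bond and C2-C5 drops to a single bond.

In the product, C1 bears O9, which is now the enol oxygen on C3. C3 keeps the trifluoromethyl group and has its new double bond to C2, with C5 and O9 cis across it. C5 is now a methyl ketone carbon, with O4 as its carbonyl oxygen.

Counted from the reactant at its lowest located minimum: electronic energies, gas phase, geometries from B3LYP-D3(BJ)/def2-SVP throughout. Between B3LYP-D3(BJ)/def2-SVP and ωB97M-V/def2-TZVP this step's barrier moves by +1.5 kcal/mol: from 16.2 kcal/mol to 17.7 kcal/mol. That move has a median of +1.8 kcal/mol in its class (160 steps computed alike) and runs from +1.0 kcal/mol to +2.9 kcal/mol in eight of ten: this step lies inside that span. The barrier at B3LYP-D3(BJ)/def2-SVP with the class's median added came within 1.1 kcal/mol of the barrier at ωB97M-V/def2-TZVP in eight of ten or more of these steps: allow for as much on a next step of the class. For this step too the sum came within the allowance: 18.0 kcal/mol, 0.3 kcal/mol from its barrier at ωB97M-V/def2-TZVP.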